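`COc1ccc([C:4]([CH:5]=[CH2:2])=[CH2:1])cc1.N#C[C:7]#[CH:3]`

Exam question: what does exchanging the methyl group on C4 of the diene for a 4-methoxyphenyl group do to the barrier of the cycloaddition with the cyano-substituted alkyne, and what differs at the transition state?

As drawn, the 4-methoxyphenyl member is `COc1ccc([C:4]([CH:5]=[CH2:2])=[CH2:1])cc1.N#C[C:7]#[CH:3]>>COc1ccc([C:4]2=[CH:5][CH2:2][C:7](C#N)=[CH:3][CH2:1]2)cc1` and the methyl member is `C[C:4]([CH:5]=[CH2:2])=[CH2:1].N#C[C:7]#[CH:3]>>C[C:4]1=[CH:5][CH2:2][C:7](C#N)=[CH:3][CH2:1]1`. The cyano group sits on C7, one end of the C2-C7 bond that forms. The varied group sits on C4, an inner carbon of the diene and no bond-forming atom. C4 is next to C1, one end of the C1-C3 bond that forms. The two new bonds close a ring of six atoms, C5-C4 rises to a double bond, C3-C7 drops from a triple to a double bond, and C4-C1 and C2-C5 drop to single bonds.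

From the structures one would expect the alkyne with its cyano group to profit from a richer diene. The forecaster judged the methyl group a weak donor and the 4-methoxyphenyl group a much stronger one. It reasoned that the methoxy group should push electron density through the ring into the diene. It also expected the ring to lose part of its conjugation with the diene on the way to the transition state. That loss should offset some of the electronic gain. The forecaster concluded that donation would still dominate and that the 4-methoxyphenyl member would have the lower barrier. It guessed a value for the gap as well.

What follows is electronic energy at ωB97M-V/def2-TZVP on geometries from B3LYP-D3(BJ)/def2-SVP in the gas phase, with each barrier counted from the separated molecules, wherever nothing else is named. For the two barriers, the blind forecast that the 4-methoxyphenyl member would have the lower barrier holds: the barrier in electronic energy above the separated molecules at ωB97M-V/def2-TZVP//B3LYP-D3(BJ)/def2-SVP in the gas phase for the 4-methoxyphenyl member, 17.9 kcal/mol, is lower than that for the methyl member, 19.9 kcal/mol. The blind forecast of 2.0 kcal/mol for the gap by which the 4-methoxyphenyl member would lie below the other, both barriers taken in electronic energy above the separated molecules at ωB97M-V/def2-TZVP//B3LYP-D3(BJ)/def2-SVP in the gas phase, came out exactly right, which counts as a hit. With the group on C4 exchanged, the barrier in electronic energy above the separated molecules at ωB97M-V/def2-TZVP//B3LYP-D3(BJ)/def2-SVP in the gas phase of the 4-methoxyphenyl member lies 2.0 kcal/mol below that of the methyl member. A second pair of barriers belongs here: the barrier in electronic energy above the separated molecules at B3LYP-D3(BJ)/def2-SVP in the gas phase for the methyl member, 13.3 kcal/mol, is higher than that for the 4-methoxyphenyl member, 10.1 kcal/mol.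

Now the two transition states. For how far the bonds have come, bond orders are Wiberg bond orders in the IAO basis, at B3LYP-D3(BJ)/def2-SVP. The group stands on C4, and C4 is bonded to C1. The next bond to ask about is C1-C3. Across the pair, the two members are about the same in the C1-C3 distance and the mean share of their change in bond order that the two forming bonds have made, all at the transition state. The remaining forming bond is C2-C7, and C2 is reached from C4 through C5. For this bond, C2-C7 at the transition state of the methyl member, 2.56 Å, is shorter than that bond at the transition state of the 4-methoxyphenyl member, 2.65 Å. Within each member, C1-C3 is further along than C2-C7 at the transition state of the methyl member, and at the transition state of the 4-methoxyphenyl member, C2-C7 is less advanced than C1-C3. As for how evenly the two bonds change, the synchronicity at the transition state of the methyl member, 0.66, is larger than that at the transition state of the 4-methoxyphenyl member, 0.56. On the position along the path, the transition state is early in both members. At the product end of the step, the reaction energy in electronic energy between the separate, relaxed molecules of the two sides at ωB97M-V/def2-TZVP//B3LYP-D3(BJ)/def2-SVP in the gas phase for the methyl member, -68.9 kcal/mol, and that for the 4-methoxyphenyl member, -69.4 kcal/mol, are about the same.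

Does the C2-C7 distance at the transition state go along with the barrier in this pair?

In this pair the lower barrier in electronic energy above the separated molecules at ωB97M-V/def2-TZVP//B3LYP-D3(BJ)/def2-SVP in the gas phase goes with the longer C2-C7 distance at the transition state.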